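In `CC(C)[C:6]#[N+:3][N-:5][C:4](C(C)(C)C)=[O:9]>>CC(C)[c:6]1[n:3][n:5][c:4](C(C)(C)C)[o:9]1` one bond has to be made, C6-O9, and none has to be broken outright. The new bond brings a rearrangement of the others with it: C4-O9 drops to a single bond, N5-C4 rises to a double bond, and C6-N3 drops to a double bond. In the reactant, C6 carries the isopropyl group and C4 the tert-butyl group. The chain runs C6, N3, N5, C4, O9, with a formal plus charge on N3 and a formal minus charge on N5. C6 and O9 are the ends of that chain, so a ring closes. The product, `CC(C)c1nnc(C(C)(C)C)o1`, is drawn as a five-membered ring. As drawn, from left to right, this step is a ring closure of an N-acyl nitrile imine to a 1,3,4-oxadiazole.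

The saddle point and the minima on both sides were optimised at B3LYP-D3(BJ)/def2-SVP, and every other level here is a single point on those geometries. How high is the barrier at the level of the optimisation? What barrier does each of the other levels return? What reaction energy goes with each? This case concerns one saddle point and gives no ruling on the levels themselves.

The setting, unless another is named: electronic energy, B3LYP-D3(BJ)/def2-SVP, the gas phase, with a barrier measured from the reactant at its lowest located minimum. The level of the optimisation gives the step a barrier of 5.9 kcal/mol above the reactant at its lowest located minimum, in electronic energy at B3LYP-D3(BJ)/def2-SVP in the gas phase. The first single point changes the functional and keeps the basis set, and it returns a barrier of 6.3 kcal/mol above the reactant at its lowest located minimum, in electronic energy at PBE0-D3(BJ)/def2-SVP//B3LYP-D3(BJ)/def2-SVP in the gas phase. Its partner keeps that functional and changes the basis set, with a barrier of 5.8 kcal/mol above the reactant at its lowest located minimum, in electronic energy at PBE0-D3(BJ)/def2-TZVP//B3LYP-D3(BJ)/def2-SVP in the gas phase. A third functional enters with a barrier of 5.7 kcal/mol above the reactant at its lowest located minimum, in electronic energy at ωB97X-D/6-311+G(d,p)//B3LYP-D3(BJ)/def2-SVP in the gas phase. On its second basis set, that functional carries a barrier of 6.2 kcal/mol above the reactant at its lowest located minimum, in electronic energy at ωB97X-D/def2-TZVP//B3LYP-D3(BJ)/def2-SVP in the gas phase.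

Now the reaction energies, taken in the same order. The level of the optimisation assigns the ring closure a reaction energy that comes to -32.8 kcal/mol between the reactant and the product, each at its lowest located minimum, in electronic energy at B3LYP-D3(BJ)/def2-SVP in the gas phase. The first single point returns a reaction energy that comes to -37.2 kcal/mol between the reactant and the product, each at its lowest located minimum, in electronic energy at PBE0-D3(BJ)/def2-SVP//B3LYP-D3(BJ)/def2-SVP in the gas phase. Its partner comes with a reaction energy that comes to -37.9 kcal/mol between the reactant and the product, each at its lowest located minimum, in electronic energy at PBE0-D3(BJ)/def2-TZVP//B3LYP-D3(BJ)/def2-SVP in the gas phase. The third functional brings a reaction energy that comes to -38.0 kcal/mol between the reactant and the product, each at its lowest located minimum, in electronic energy at ωB97X-D/6-311+G(d,p)//B3LYP-D3(BJ)/def2-SVP in the gas phase. On its second basis set, the calculation arrives at a reaction energy that comes to -38.5 kcal/mol between the reactant and the product, each at its lowest located minimum, in electronic energy at ωB97X-D/def2-TZVP//B3LYP-D3(BJ)/def2-SVP in the gas phase.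

What remains is how far each barrier stands from the value at the level of the optimisation, taken level by level. For the first single point, with B3LYP-D3(BJ)/def2-SVP as the reference, PBE0-D3(BJ)/def2-SVP//B3LYP-D3(BJ)/def2-SVP moves the barrier, counted from the reactant at its lowest located minimum, by no more than 0.4 kcal/mol, in electronic energy in the gas phase: the two values count as about the same. For its partner, with B3LYP-D3(BJ)/def2-SVP as the reference, PBE0-D3(BJ)/def2-TZVP//B3LYP-D3(BJ)/def2-SVP moves the barrier, counted from the reactant at its lowest located minimum, by no more than 0.1 kcal/mol, in electronic energy in the gas phase: the two values count as about the same. For the third functional on its first basis set, with B3LYP-D3(BJ)/def2-SVP as the reference, ωB97X-D/6-311+G(d,p)//B3LYP-D3(BJ)/def2-SVP moves the barrier, counted from the reactant at its lowest located minimum, by no more than 0.2 kcal/mol, in electronic energy in the gas phase: the two values count as about the same. On its second basis set, with B3LYP-D3(BJ)/def2-SVP as the reference, ωB97X-D/def2-TZVP//B3LYP-D3(BJ)/def2-SVP moves the barrier, counted from the reactant at its lowest located minimum, by no more than 0.3 kcal/mol, in electronic energy in the gas phase: the two values count as about the same.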